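The bonds to be made and broken in this step are read from the labelled reaction `N#Cc1cccc([C:3](=[O:7])[N-:1][N+:2]#[C:4]c2ccccc2)c1>>N#Cc1cccc(-[c:3]2[o:7][c:4](-c3ccccc3)[n:2][n:1]2)c1`. As drawn, from left to right, this step is a ring closure of an N-acyl nitrile imine to a 1,3,4-oxadiazole. One bond is new on the product side, C4-O7, and no pair of atoms bonded on the reactant side comes apart. One molecule stands on each side, and every atom of the reactant reappears in the product. In the reactant, the five atoms O7, C3, N1, N2 and C4 make up an open chain in that order. O7 is the carbonyl oxygen, double-bonded to C3. N1 carries a formal negative charge and N2 a formal positive charge, and N2 is triply bonded to C4, so the molecule as a whole is neutral. At one end of the chain, C4 bears a plain phenyl group. C3 bears a second benzene ring, which has a cyano group meta to the point of attachment. In the product, the new bond C4-O7 joins the two ends of the chain into a five-membered ring. Both formal charges are gone from the drawing. Written in its Kekulé form, the ring shows three further changes. C3-O7 drops to a single bond. N1-C3 rises to a double bond. C4-N2, a triple bond in the reactant, is a double bond in the product. The level is B3LYP-D3(BJ)/def2-SVP in the gas phase, for geometries and harmonic frequencies too; a reaction energy here is the product side's energy less the reactant side's, taken between the reactant and the product, each at its lowest located minimum; throughout this class one molecule becomes another; 298.15 K, every species an ideal gas at 1 atm. The electronic reaction energy of this step, -30.8 kcal/mol, becomes -27.3 kcal/mol in free energy: the correction amounts to +3.5 kcal/mol. The correction splits into +0.7 kcal/mol from zero-point energy and thermal enthalpy and +2.8 kcal/mol from the entropy term. Leaving the class aside and counting all 14,077 computed steps in which one molecule becomes another, none larger than 26 non-hydrogen atoms, the corrections have their median at 0.0 kcal/mol; -1.7 kcal/mol to +2.8 kcal/mol holds four in five; so a step of no known class is estimated by its electronic reaction energy unchanged, with 2.8 kcal/mol as the margin. +3.7 kcal/mol is the median correction of 134 counted steps of this one class; four in five of them lie from +3.3 kcal/mol to +4.4 kcal/mol; the step told here stands inside that range. With the class known, add 3.7 kcal/mol to a further step's electronic reaction energy to get the one in free energy, with a margin of 0.7 kcal/mol, that range's farthest reach from its median; the margins told here describe the correction's spread, not the reaction energy's accuracy. On this step the coarser rule adds nothing: -30.8 kcal/mol against -27.3 kcal/mol computed, 3.5 kcal/mol apart, outside the coarser rule's margin of 2.8 kcal/mol. The class's rule, worked likewise: -30.8 kcal/mol plus 3.7 kcal/mol gives -27.1 kcal/mol, 0.2 kcal/mol from the computed -27.3 kcal/mol, inside the class's margin of 0.7 kcal/mol; here the class's rule comes nearer. B3LYP-D3(BJ)/def2-SVP puts this step's electronic reaction energy too high: on the same geometries ωB97M-V/def2-TZVP gives -39.1 kcal/mol.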